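Let us start with what stands on the board. The reactant `N/[CH:8]=[C:3](\N)[CH:4]=[CH2:9]` is an open chain of four carbons, C8, C3, C4 and C9. C8 is a chain end that bears one hydrogen and an amino group. C3, next to it, bears the second amino group. C4 carries only a hydrogen, and C9 is a plain methylene end. The product `N[C@H:8]1[CH2:9][CH:4]=[C:3]1N` is a ring of four carbons, with one amino group on a saturated ring carbon and the other on a ring carbon of the double bond.

Now the bonds. C8-C9 forms, and that closes the ring. C3-C8 drops to a single bond. C3-C4 rises to a double bond. C4-C9 drops to a single bond. The four reacting atoms are the four ring atoms of the transition state.

What would one expect from the structures alone? The forecaster reasoned that the two chain ends would turn toward each other in a single pericyclic event, so that no intermediate should appear. The forecaster argued that the amino group on C8 would give up its conjugation on closure, and that the reactant should therefore be stabilised above the product. From an uphill closure it inferred that the saddle should come late. For the height, the forecaster thought that the parent closure would already be demanding, and that the donor groups should soften it while the conjugation given up should counter that.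

We need conventions for walking along the path: the level is B3LYP-D3(BJ)/def2-SVP in the gas phase and the energies are given in electronic energy, unless something else is named; a barrier is counted from the minimum at the reactant end of the path. And the bond orders are of Wiberg's kind, in the IAO basis.

We look at the gap between the two chain ends, near the reactant end of the stretch: 1% into the stretch of the path in which the bonds change, the electronic energy at B3LYP-D3(BJ)/def2-SVP in the gas phase stands at 14.5 kcal/mol above the minimum at the reactant end of the path; C8-C9 is 2.61 Å long (bond order 0.13).

Where is the top? The calculation places the transition state comes at 54% of the stretch of the path in which the bonds change. For the climb the calculation gives a 33.1 kcal/mol barrier in electronic energy above the minimum at the reactant end of the path at B3LYP-D3(BJ)/def2-SVP in the gas phase. Beside it stands a 34.2 kcal/mol barrier in electronic energy above the minimum at the reactant end of the path at ωB97M-V/def2-TZVP//B3LYP-D3(BJ)/def2-SVP in the gas phase.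

Beyond the top we keep our eyes on the same pair of atoms and ask how far apart C8 and C9 still are. The calculation says that 74% into the stretch of the path in which the bonds change, the electronic energy at B3LYP-D3(BJ)/def2-SVP in the gas phase stands at 27.8 kcal/mol above the minimum at the reactant end of the path; C8-C9 is 1.95 Å long (bond order 0.77).

Now we hold the expectations against this. On the height: the blind forecast of 40.0 kcal/mol for the barrier in electronic energy above the minimum at the reactant end of the path at B3LYP-D3(BJ)/def2-SVP in the gas phase came out 6.9 kcal/mol too high. On the place of the saddle: the blind forecast that the transition state would be late does not hold: judged by how far the bond changes have come, the transition state is central. On the shape of the path: the forecast that the path would run in one stage holds: the path has a single stage.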